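Look at what sits on the reacting atoms in `Cl[c:5]1o[cH:7][cH:4][cH:1]1.c1cc(C[CH:6]=[O:3])co1>>Cl[C@@:5]12O[C@@H:7]([CH:4]=[CH:1]1)[O:3][C@@H:6]2Cc1ccoc1`. C5 carries the chlorine and stands next to the ring oxygen of the furan. C7, on the other side of that oxygen, carries a hydrogen. C6 is the aldehyde carbon, double-bonded to O3, and it bears a methylene group joined to a second furan ring. The step drawn here, read from left to right, is a hetero-Diels-Alder reaction of a diene with a heterodienophile.

Which bonds change as drawn? C5-C6 forms and C7-O3 forms. C5-C1 drops to a single bond, C4-C7 drops to a single bond, C6-O3 drops to a single bond, and C1-C4 rises to a double bond. The transition state is exo, with the reacting atoms in a ring of six atoms.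

You should know where the structures come from. The saddle point and the minima on both sides were optimised at B3LYP-D3(BJ)/def2-SVP, and every other level here is a single point on those structures. So how high is the barrier at each level? And what separates the two sides of the step?

For the numbers ahead, energies are given in electronic energy at B3LYP-D3(BJ)/def2-SVP in the gas phase and a barrier is counted from the separated molecules, unless something else is named. Start at the geometry's own level, where the calculation finds a barrier of 22.5 kcal/mol in electronic energy above the separated molecules at B3LYP-D3(BJ)/def2-SVP in the gas phase. Stay with the same basis set and take the next level: it yields a barrier of 31.7 kcal/mol in electronic energy above the separated molecules at B3LYP/def2-SVP//B3LYP-D3(BJ)/def2-SVP in the gas phase. Change the basis set and you meet a barrier of 26.9 kcal/mol in electronic energy above the separated molecules at B3LYP-D3(BJ)/def2-TZVP//B3LYP-D3(BJ)/def2-SVP in the gas phase. What about another functional? On the basis set you began with, the computed value is a barrier of 24.7 kcal/mol in electronic energy above the separated molecules at ωB97X-D/def2-SVP//B3LYP-D3(BJ)/def2-SVP in the gas phase. Give that functional its other basis set and you have a barrier of 26.0 kcal/mol in electronic energy above the separated molecules at ωB97X-D/6-311+G(d,p)//B3LYP-D3(BJ)/def2-SVP in the gas phase.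

Now the two sides of the step, in the same order of levels. You begin with a 3.2 kcal/mol reaction energy in electronic energy between the separate, relaxed molecules of the two sides at B3LYP-D3(BJ)/def2-SVP in the gas phase. Next stands a 10.6 kcal/mol reaction energy in electronic energy between the separate, relaxed molecules of the two sides at B3LYP/def2-SVP//B3LYP-D3(BJ)/def2-SVP in the gas phase, and then comes a 7.8 kcal/mol reaction energy in electronic energy between the separate, relaxed molecules of the two sides at B3LYP-D3(BJ)/def2-TZVP//B3LYP-D3(BJ)/def2-SVP in the gas phase. The remaining two entries are a -0.5 kcal/mol reaction energy in electronic energy between the separate, relaxed molecules of the two sides at ωB97X-D/def2-SVP//B3LYP-D3(BJ)/def2-SVP in the gas phase and a 1.1 kcal/mol reaction energy in electronic energy between the separate, relaxed molecules of the two sides at ωB97X-D/6-311+G(d,p)//B3LYP-D3(BJ)/def2-SVP in the gas phase.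

How far does each barrier lie from the geometry's own level? Take the levels once more in turn. For the opening case, going from B3LYP-D3(BJ)/def2-SVP to B3LYP/def2-SVP//B3LYP-D3(BJ)/def2-SVP, in electronic energy in the gas phase, raises the barrier, counted from the separated molecules, by 9.2 kcal/mol. With the other basis set, going from B3LYP-D3(BJ)/def2-SVP to B3LYP-D3(BJ)/def2-TZVP//B3LYP-D3(BJ)/def2-SVP, in electronic energy in the gas phase, raises the barrier, counted from the separated molecules, by 4.4 kcal/mol. Turning to the second functional, going from B3LYP-D3(BJ)/def2-SVP to ωB97X-D/def2-SVP//B3LYP-D3(BJ)/def2-SVP, in electronic energy in the gas phase, raises the barrier, counted from the separated molecules, by 2.2 kcal/mol. Finally, going from B3LYP-D3(BJ)/def2-SVP to ωB97X-D/6-311+G(d,p)//B3LYP-D3(BJ)/def2-SVP, in electronic energy in the gas phase, raises the barrier, counted from the separated molecules, by 3.5 kcal/mol.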